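What has to happen to the bonds in this step, `N#Cc1cccc([C:10]#[N+:3][N-:5][C:1]2=[C:2]([CH3:8])CCC2)c1>>N#Cc1cccc(/[CH:10]=[N:3]/[N:5]=[C:1]2/CCC[C:2]2=[CH2:8])c1`, and what do the two sides look like?

One bond has to be made, H8-C10, and one has to be broken, H8-C8. As drawn, from left to right, this step is a [1,6] shift of hydrogen from a methyl group, cis to the dipole on the far carbon of the vinyl group, to the nitrile carbon of an N-vinyl nitrile imine, giving an azine. This shift is one of two rival steps of this nitrile imine, and this calculation does not show it to beat the other, ring closure to a 4H-pyrazole.

Take the reactant, `[CH3:8][C:2]1=[C:1]([N-:5][N+:3]#[C:10]c2cccc(C#N)c2)CCC1`. C10 is joined to N3 by a triple bond, N3 carries the formal positive charge, and the neighbouring N5 carries the formal negative charge. N5 is bonded to C1, a member of a five-membered carbocycle, and C1 is joined by a ring double bond to C2. C2 carries the methyl group, made up of C8 and its three hydrogens, H8 among them. C10 holds no hydrogen on this side; its other neighbour is a benzene ring with a cyano group meta to C10. From C8 to C10 the chain runs through C2, C1, N5 and N3, six atoms in all.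

The product, `[CH2:8]=[C:2]1CCC/[C:1]1=[N:5]/[N:3]=[CH:10]/c1cccc(C#N)c1`, is an azine with no formal charges. H8 passes from C8 to C10, and the neighbours of C10 are now the former H8, the benzene ring and N3. N3-C10 is drawn as a double bond on this side, where the reactant has it triple. C1-N5 rises to a double bond. C2-C1 drops to a single bond. C8-C2 rises to a double bond, which leaves C8 as a methylene end with two hydrogens, outside the ring on C2.

One set of geometries, optimised at B3LYP-D3(BJ)/def2-SVP, serves both levels; reaction energies are differences between the reactant and the product, each at its lowest located minimum; electronic energies in the gas phase are used throughout. The reaction energy of this step is -24.6 kcal/mol at M06-2X/def2-TZVP, -29.7 kcal/mol at ωB97M-V/def2-TZVP; the shift is -5.1 kcal/mol. Over 99 counted steps of this class, the median shift is -3.7 kcal/mol and eight of ten fall between -5.1 kcal/mol and -2.9 kcal/mol; this step, one of those counted, lies at the lower end of that span. With a further step of this class in hand, take 3.7 kcal/mol off the value at M06-2X/def2-TZVP, and the result estimates that step's reaction energy at ωB97M-V/def2-TZVP; 1.4 kcal/mol is the margin (how far that span reaches from its median); the margin tells how well the one level can stand in for the other in this class, not how accurate either is. This step by the rule: -24.6 kcal/mol less 3.7 kcal/mol comes to -28.3 kcal/mol, where ωB97M-V/def2-TZVP gives -29.7 kcal/mol, a gap of 1.4 kcal/mol, inside the margin; the rule aside, 5.1 kcal/mol separates the value at M06-2X/def2-TZVP from the value at ωB97M-V/def2-TZVP.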